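The ring in which the bonds change is the ring of six reacting atoms at the saddle point of this step: `Fc1cc(F)cc(/[CH:1]=[CH:4]\[CH2:8][O:9][C:3]#[N:6])c1>>Fc1cc(F)cc([C@@H:1]([N:6]=[C:3]=[O:9])[CH:4]=[CH2:8])c1`. Going round it, the atoms are C1, C4, C8, O9, C3 and N6. In the reactant, C1 bears the aryl ring with its two fluorine atoms and shares a double bond with C4; C8 is a methylene carbon joined to C4 and to O9; and O9 carries C3, which has a triple bond to N6. As drawn, from left to right, this step is a [3,3]-sigmatropic rearrangement of an allylic cyanate or thiocyanate to an isocyanate or isothiocyanate. N6-C1 forms and O9-C8 breaks. C8-C4 rises to a double bond, C4-C1 drops to a single bond, and C3-O9 rises to a double bond. N6-C3, drawn triple in the reactant, is drawn double in the product, where C1 carries the nitrogen of an isocyanate group beside a vinyl group, the aryl ring and a hydrogen.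

The saddle point and the minima on both sides were optimised at B3LYP-D3(BJ)/def2-SVP; the two further levels below are single points on those structures. How high does this saddle point stand above the reactant, and how far does that number differ from level to level? What energy separates reactant and product at each level?

The setting, unless another is named: electronic energy, B3LYP-D3(BJ)/def2-SVP, the gas phase; a barrier is measured from the reactant at its lowest located minimum. For the climb from the reactant to the saddle point, the calculation gives a barrier of 15.0 kcal/mol above the reactant at its lowest located minimum, in electronic energy at B3LYP-D3(BJ)/def2-SVP in the gas phase. Across the whole step there is a reaction energy between the reactant and the product, each at its lowest located minimum, in electronic energy at B3LYP-D3(BJ)/def2-SVP in the gas phase that comes to -28.0 kcal/mol.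

For the saddle point, the first of the two single points yields a barrier of 16.6 kcal/mol above the reactant at its lowest located minimum, in electronic energy at PBE0-D3(BJ)/def2-TZVP//B3LYP-D3(BJ)/def2-SVP in the gas phase. Set against B3LYP-D3(BJ)/def2-SVP, PBE0-D3(BJ)/def2-TZVP//B3LYP-D3(BJ)/def2-SVP raises the barrier, counted from the reactant at its lowest located minimum, by 1.6 kcal/mol, both in electronic energy in the gas phase. The step as a whole comes out with a reaction energy between the reactant and the product, each at its lowest located minimum, in electronic energy at PBE0-D3(BJ)/def2-TZVP//B3LYP-D3(BJ)/def2-SVP in the gas phase that comes to -27.8 kcal/mol. Turning to the second single point, the same saddle point has a barrier of 19.7 kcal/mol above the reactant at its lowest located minimum, in electronic energy at ωB97M-V/def2-TZVP//B3LYP-D3(BJ)/def2-SVP in the gas phase. Set against B3LYP-D3(BJ)/def2-SVP, ωB97M-V/def2-TZVP//B3LYP-D3(BJ)/def2-SVP raises the barrier, counted from the reactant at its lowest located minimum, by 4.7 kcal/mol, both in electronic energy in the gas phase. For reactant and product, this last single point gives a reaction energy between the reactant and the product, each at its lowest located minimum, in electronic energy at ωB97M-V/def2-TZVP//B3LYP-D3(BJ)/def2-SVP in the gas phase that comes to -25.5 kcal/mol.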